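Draw the two partners and start with what sits on the carbons that have to react. The diene is furan, `o1[cH:1][cH:6][cH:2][cH:3]1`: C1 and C3 are the two ring carbons next to the oxygen, each with one hydrogen, and C6 and C2 are the ring carbons between them. The dienophile is `COC(=O)[C:9](Cl)=[CH2:8]`: its C8-C9 double bond has a bare methylene end at C8, and C9 carries both a chlorine and the ester group.

The reaction to follow is `o1[cH:1][cH:6][cH:2][cH:3]1.COC(=O)[C:9](Cl)=[CH2:8]>>COC(=O)[C@:9]1(Cl)[C@@H:3]2O[C@@H:1]([CH:6]=[CH:2]2)[CH2:8]1`. Two bonds form, C1-C8 and C3-C9. C8-C9 drops to a single bond, C1-C6 and C2-C3 drop to single bonds, and C6-C2 rises to a double bond. The oxygen stays bonded to C1 and C3, so it ends up as a bridge across a new six-membered carbon ring.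

Both paths make exactly these changes, and they part by stereochemistry alone. The exo path gives `COC(=O)[C@@:9]1(Cl)[CH2:8][C@@H:1]2[CH:6]=[CH:2][C@H:3]1O2` and the endo path gives `COC(=O)[C@:9]1(Cl)[CH2:8][C@@H:1]2[CH:6]=[CH:2][C@H:3]1O2`. These two products differ at C9 and nowhere else. In both transition states the ester carbonyl group is s-cis to the C8-C9 double bond, with the reacting atoms in a ring of six.

The forecaster reasoned that one of the two groups on C9 would have to lie under the furan ring in either approach. It reasoned that the ester group would take that place on the endo path and the chlorine on the exo path. The forecaster judged that the ester group would be the better partner for an orbital contact with the diene. It thought that the lone pairs of the chlorine would repel the furan ring. The forecaster expected that the ester group would lose part of that gain against the hydrogens on C6 and C2. The forecaster expected that the endo path would have the lower barrier.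

Unless something else is named, an energy here is an electronic energy at ωB97M-V/def2-TZVP on geometries from B3LYP-D3(BJ)/def2-SVP in the gas phase, and a barrier is counted from the separated molecules. The blind forecast that the endo path would have the lower barrier does not hold: the barrier in electronic energy above the separated molecules at ωB97M-V/def2-TZVP//B3LYP-D3(BJ)/def2-SVP in the gas phase on the exo path, 19.2 kcal/mol, and that on the endo path, 18.6 kcal/mol, are about the same.

As someone who might have to make one of these products, I look next at the gap between the two barriers. The barrier in electronic energy above the separated molecules at ωB97M-V/def2-TZVP//B3LYP-D3(BJ)/def2-SVP in the gas phase of the endo path and that of the exo path lie 0.6 kcal/mol apart, which counts as about the same, and the endo path and the exo path lie too close to name a winner.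

Now the transition states themselves, and how the two new bonds share the work. For this question, by bond order is meant the Wiberg bond order in the IAO basis, by charge the IAO charge, at B3LYP-D3(BJ)/def2-SVP. The new bonds reach different kinds of carbon: C1-C8 goes to the bare methylene end, and C3-C9 goes to the carbon with the chlorine and the ester group. At the exo transition state, C1-C8 is further along than C3-C9, and C1-C8 is further along than C3-C9 at the endo transition state. On where the saddle point sits along the reaction path, the transition state is central in both paths. Set side by side, the two paths are about the same in the share of its change in bond order that C1-C8 has made, the share of its change in bond order that C3-C9 has made, the charge on C1, the charge on C3, the charge on C8 and the charge on C9, all at the transition state.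

The next question concerns the finished bicyclic products, which carry the same atoms and differ at C9. The reaction energy in electronic energy between the separate, relaxed molecules of the two sides at ωB97M-V/def2-TZVP//B3LYP-D3(BJ)/def2-SVP in the gas phase on the exo path, -14.2 kcal/mol, and that on the endo path, -14.4 kcal/mol, are about the same.

The barriers can also be read a second way, from the energies at the level that supplied the geometries. Placed beside the first pair, the barrier in electronic energy above the separated molecules at B3LYP-D3(BJ)/def2-SVP in the gas phase on the exo path, 14.5 kcal/mol, and that on the endo path, 14.3 kcal/mol, are about the same.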